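`O=[C:2]1[CH2:3][C@@:6](c2ccccc2)(c2ccoc2)[O:9]1`

Which bonds have to be made and broken among C2, C3, C6 and O9 in `O=[C:2]1[CH2:3][C@@:6](c2ccccc2)(c2ccoc2)[O:9]1>>O=[C:2]=[CH2:3].c1ccc([C:6](c2ccoc2)=[O:9])cc1`? As drawn, from left to right, this step is a [2+2] cycloreversion of a beta-lactone to a ketene and a carbonyl compound.

Take the reactant, `O=[C:2]1[CH2:3][C@@:6](c2ccccc2)(c2ccoc2)[O:9]1`. What do you see? A ring of four atoms: C2 is joined to C3, C3 to C6, C6 to O9, and O9 closes back onto C2. C2 is a carbonyl carbon, with a doubly bound oxygen outside the ring. C3 is a methylene carbon carrying two hydrogens. C6 has four different neighbours: C3, O9, a phenyl ring and a furan ring, and you can see that it is a stereocentre. The furan ring is attached through a carbon that has no bond to the furan oxygen. No atom carries a formal charge.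

What has to go? C3-C6 breaks, and O9-C2 breaks. These two ring bonds share no atom, so the ring falls into two pieces of two ring atoms each. And what is made? No new pair of atoms becomes bonded here. C3-C2 rises to a double bond, and C6-O9 rises to a double bond.

Where does that leave each atom? In `[CH2:3]=[C:2]=O`, C2 has two double bonds, one to C3 and one to its oxygen, while C3 still bears its two hydrogens. In `[O:9]=[C:6](c1ccccc1)c1ccoc1`, O9 is a carbonyl oxygen, and C6 has three neighbours: O9, the phenyl ring and the furan ring. The stereocentre is gone.

In this class one molecule passes through the saddle point; level, geometries and harmonic frequencies: B3LYP-D3(BJ)/def2-SVP, gas phase; both barriers count from the reactant at its lowest located minimum. Zero-point energy is what a molecule's vibrations keep at absolute zero; a barrier takes in its change from starting point to saddle point. 41.5 kcal/mol in electronic energy, 39.4 kcal/mol with zero-point energy: a correction of -2.1 kcal/mol. Four in five of 166 counted reactions of the class show a correction from -3.5 kcal/mol to -2.6 kcal/mol, median -3.0 kcal/mol. Taking 3.0 kcal/mol off the electronic barrier of each of these reactions gave the one with zero-point energy to within 0.5 kcal/mol in at least four cases in five: the margin to keep. For this reaction the median correction gives 38.5 kcal/mol, the computed barrier 39.4 kcal/mol: a gap of 0.9 kcal/mol, outside the margin. On the same geometries the more reliable ωB97M-V/def2-TZVP gives this step an electronic barrier of 50.8 kcal/mol.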